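Look at the groups on the reacting atoms in `O=[C:2](O)[O:3]/[N:5]=N/O>>O=[C:2](O)/[N+:5](=N\O)[O-:3]`: C2 carries a doubly bonded oxygen and a hydroxyl group besides O3, O3 has C2 and N5 as its two neighbours, and N5 is double-bonded to a second nitrogen that bears a hydroxyl group. In this step, as in every member of its class, a carbon-nitrogen bond forms and a carbon-oxygen bond breaks; the members are steps that start from one molecule, all from two public data sets and recomputed here. In the steps of one class the same bonds change and the same ones share an atom; the members have at most 10 non-hydrogen atoms. The reactant `O=[C:2](O)[O:3]/[N:5]=N/O` is an uncharged open-chain molecule of seven non-hydrogen atoms, with no ring in the drawing. Its one carbon, C2, has three oxygens around it, and O3 is the single atom linking that carbon to the nitrogen pair. Reactant and product have the same atoms, and the step is a rearrangement within one molecule. The carbon group passes from oxygen to nitrogen: C2-O3 breaks and C2-N5 forms. The two bonds share C2, and their other ends, O3 and N5, are neighbours. The product `O=[C:2](O)/[N+:5]([O-:3])=N\O` has C2 bonded directly to N5, which now bears a formal positive charge, and O3, with N5 as its one remaining partner, bears a formal negative charge. Counted from the minimum at the reactant end of the path: electronic energies, gas phase, geometries from B3LYP-D3(BJ)/def2-SVP throughout. 50.6 kcal/mol at B3LYP/def2-SVP, 50.4 kcal/mol at B3LYP-D3(BJ)/def2-SVP: this step's barrier moves by -0.2 kcal/mol between the two. The 120 steps of its class computed alike show -0.8 kcal/mol in the median for that change, eight of ten between -1.8 kcal/mol and -0.2 kcal/mol: this step lies at the upper edge of that span. A median move of -0.8 kcal/mol is less than the scatter around it: the allowance counts for more than the median; what carries over to a next step computed alike is the barrier at B3LYP/def2-SVP plus the class's median, with an allowance of 1.0 kcal/mol, as an estimate of the barrier at B3LYP-D3(BJ)/def2-SVP: in the class itself that held for eight of ten or more of the steps. Taken as it is, this step's barrier at B3LYP/def2-SVP misses the one at B3LYP-D3(BJ)/def2-SVP by 0.2 kcal/mol; the class's median added gives a sum of 49.8 kcal/mol, 0.6 kcal/mol away: within the allowance; for this one step adding the median widens the miss. The 120 steps counted include this step.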